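`N[C:5](=[O:6])[CH:2](O)[NH2:3]`

A: Start with the groups. C5 carries an amino group and a double bond to O6, and it is joined to C2. C2 carries a hydroxyl group, a hydrogen and the amino nitrogen N3.

B: So each of the two carbons bears one nitrogen and one oxygen. How is the step drawn?

A: The step is drawn as `N[C:5](=[O:6])[CH:2](O)[NH2:3]>>N[C:5]1([NH2:3])[O:6][CH:2]1O`.

B: Read the bonds off it for me.

A: C5-N3 forms and C2-O6 forms. C2-N3 breaks, and C5-O6 drops to a single bond. The nitrogen on C5 carries no label and stays where it is, and the hydroxyl group stays on C2. The reactant as drawn has no ring. In the product as drawn, C2, C5 and O6 make a three-membered ring, and both amino groups sit on C5.

B: What would one expect from the structures alone?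

A: The forecaster reasoned that the step gives up the amide stabilisation and the carbon-oxygen double bond. The forecaster concluded that the product must lie well above the reactant, so the transition state should look like the product and come late.

B: And the barrier?

A: The forecaster judged that the cost of the barrier should lie in breaking a strong single bond and losing the amide stabilisation with no outside help.

B: In what sequence?

A: The forecaster reasoned that the hydroxyl group on C2 would help carry a positive charge there. It expected N3 to leave C2 before it attached to C5. The forecaster thought that the carbonyl carbon would rehybridize once N3 began to bridge toward C5. It reasoned that O6 would then take on negative character and be poised to swing onto C2. That closure should trail both other changes, and the forecaster pictured it as a second stage of the path.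

B: Then let us walk the path. What are the conventions?

A: The ground rules come first: the level is B3LYP-D3(BJ)/def2-SVP in the gas phase and the energies are given in electronic energy, unless something else is named; a barrier is counted from the minimum at the reactant end of the path. By bond order is meant the Wiberg bond order in the IAO basis.

B: Where does the saddle point lie, and how high is it?

A: The transition state lies at 46% of the stretch of the path in which the bonds change. The saddle point carries a 78.7 kcal/mol barrier in electronic energy above the minimum at the reactant end of the path at B3LYP-D3(BJ)/def2-SVP in the gas phase. Beside it stands a 77.1 kcal/mol barrier in electronic energy above the minimum at the reactant end of the path at ωB97M-V/def2-TZVP//B3LYP-D3(BJ)/def2-SVP in the gas phase. The blind forecast of 66.0 kcal/mol for the barrier in electronic energy above the minimum at the reactant end of the path at B3LYP-D3(BJ)/def2-SVP in the gas phase was 12.7 kcal/mol too low.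

B: And its position, judged from the bonds?

A: The blind forecast that the transition state would be late does not hold: judged by how far the bond changes have come, the transition state is central.

B: What is there to look at in the molecule in the middle of the stretch?

A: The bonds to watch are the two at N3 and the new one at O6: at 50% of the stretch of the path in which the bonds change the electronic energy at B3LYP-D3(BJ)/def2-SVP in the gas phase is 78.2 kcal/mol above the minimum at the reactant end of the path, with C5-N3 at 1.52 Å (bond order 0.82), C2-O6 at 2.24 Å (0.26), C2-N3 at 2.17 Å (0.28).

B: Do the bonds change together or one after the other?

A: Along the path C5-N3 changes before C2-O6, and along the path C2-O6 lags behind C2-N3. C2-O6 reaches half of its change at 70% of the stretch of the path in which the bonds change. The two bonds at N3 come next: the blind forecast that C2-N3 would change before C5-N3 along the path has the numbers leaning against it: in the middle of the stretch they put C5-N3 ahead, though not by enough on every measure for a firm call.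

B: And the shape of the path as a whole?

A: The forecast that the path would run in two stages does not hold: the path has a single stage.

B: What is left to look at on the far side of the stretch?

A: Look at O6 and C2 once more, and at N3: at 99% of the stretch of the path in which the bonds change the electronic energy at B3LYP-D3(BJ)/def2-SVP in the gas phase is 44.0 kcal/mol above the minimum at the reactant end of the path, with C5-N3 at 1.44 Å (bond order 1.01), C2-O6 at 1.53 Å (0.83), C2-N3 at 2.46 Å (0.03). The point at 99% of that stretch is not the path's end: its energy stands 11.2 kcal/mol above the minimum at the product end of the path. The calculation gives a reaction energy in electronic energy between the minima at the two ends of the path at B3LYP-D3(BJ)/def2-SVP in the gas phase that comes to 32.8 kcal/mol.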